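`O=[C:4]=[CH:1]F.CCC[CH:8]=[O:5]`

Fluorine and a hydrogen sit on C1 of the ketene `O=[C:4]=[CH:1]F`, and next to C1 stands C4, the central ketene carbon, which holds a double bond to its own oxygen. A propyl chain and a hydrogen sit on C8 of the aldehyde `CCC[CH:8]=[O:5]`, whose carbonyl oxygen is O5. The product side shows one molecule, `CCC[C@@H:8]1[C@H:1](F)[C:4](=O)[O:5]1`. The step drawn here, read from left to right, is a [2+2] cycloaddition of a ketene with a carbonyl compound to a beta-lactone. Two bonds are new on the product side: C1-C8 joins the fluorine-bearing ketene carbon to the carbonyl carbon of the aldehyde, and C4-O5 joins the central ketene carbon to the aldehyde oxygen. C1-C4 drops to a single bond, and C8-O5 drops to a single bond. The atoms C1, C4, O5 and C8 make up a four-membered ring. C1 and C8, each with four different groups on it, are stereocentres in the product, and the drawing fixes the configuration at both. Throughout this class two molecules become one; the level is B3LYP-D3(BJ)/def2-SVP in the gas phase, for geometries and harmonic frequencies too; for both reaction energies the reactant side's energy is taken off the product side's: a difference between the separate, relaxed molecules of the two sides; each species counts as an ideal gas at 1 atm, 298.15 K. In electronic energy the reaction energy is -44.5 kcal/mol, in free energy -26.4 kcal/mol: this step's correction comes to +18.1 kcal/mol. By itself the entropy term is +14.2 kcal/mol: of two molecules' translation and rotation only one molecule's is left in the product; the remaining +3.9 kcal/mol of the correction comes from zero-point energy and thermal enthalpy. Whatever the class, over 22,021 computed steps in which two molecules become one, the largest with 28 non-hydrogen atoms, +18.1 kcal/mol is the median correction, and from +16.1 kcal/mol to +19.7 kcal/mol lie four in five; so a step of no known class is estimated by its electronic reaction energy plus 18.1 kcal/mol, with 2.0 kcal/mol as the margin. The margin is too narrow for some kinds of joining, though, whose correction is only about 15 kcal/mol. +18.2 kcal/mol is the median correction of 383 counted steps of this one class; four in five of them lie from +17.1 kcal/mol to +19.0 kcal/mol; the step told here stands inside that range. The reaction energy in free energy of a further step of this class is estimated by its electronic reaction energy plus 18.2 kcal/mol, the margin being 1.1 kcal/mol, that range's farthest reach from its median; both margins are on the correction between the two kinds of energy, neither on the level's own error. For this step the coarser estimate, -26.4 kcal/mol, meets the computed value to the tenth. The class's rule yields -44.5 kcal/mol plus 18.2 kcal/mol, that is -26.3 kcal/mol, and leaves 0.1 kcal/mol to the computed -26.4 kcal/mol: inside the class's margin of 1.1 kcal/mol; here the coarser rule comes nearer.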